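How high is the barrier between these two molecules and the ring they form? Before that can be answered, the structures have to be read, and the reaction as drawn is `[C@H]1(C[C@H](O)C[C@@H](C1=O)[C@@H](c1ccccc1)[CH:2]=[CH2:7])OC.c1cc(F)ccc1[C:9]#[N+:1][O-:6]>>c1cccc([C@@H]([C@@H:2]2[CH2:7][C:9](=[N:1][O:6]2)c2ccc(cc2)F)[C@H]2C[C@@H](O)C[C@H](C2=O)OC)c1`.

Read left to right, the step is a cycloaddition of a nitrile oxide to a terminal alkene.

What has to be known about the reacting atoms? In the substrate, C7 is the methylene end of the alkene. C2 is its inner carbon and carries a carbon that bears a phenyl ring and joins a six-membered ring. That ring holds a ketone, a hydroxyl group and a methoxy group. In the fluorophenyl nitrile oxide, C9 bears the fluorophenyl ring and is joined to N1, which is joined to O6. The product holds a new five-membered ring with one nitrogen and one oxygen in it.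

Which bonds have to change? C7-C9 and C2-O6 have to form. C7-C2 is drawn double in the reactant and single in the product, and C9-N1 is drawn triple in the reactant and double in the product. The structures and energies rest on a neural network potential, OrbMol v2. The potential was fitted to ωB97M-V with def2-TZVPD. A small network trained on related steps at the potential's target DFT level corrected both geometries and energies.

How long are the new bonds at the transition state? The computed structure shows lengths of 2.14 Å for C7-C9 and 2.27 Å for C2-O6 in the transition state. A sceptic needs a yardstick for those lengths, and the finished bonds supply one: C7-C9 at 1.51 Å at the end of the path and C2-O6 at 1.45 Å at the end of the path.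

Lengths alone leave the bonding open, and the next question is how much of each bond exists at the transition state. On that, charges and Wiberg bond orders are those of GFN2-xTB. The new bonds show a bond order of 0.28 for C7-C9 in the transition state and a bond order of 0.20 for C2-O6. Beside these stand a bond order of 1.67 for C7-C2, a bond order of 2.07 for C9-N1 and a bond order of 1.37 for N1-O6.

Does charge move between the partners, and in which direction? The substrate has given up electron density at the saddle point, and the fluorophenyl nitrile oxide has taken up electron density at the transition state.

Now the energy, which needs its basis stated.

For the energies, barriers count from the two partners' complex, as gas-phase electronic energy. The opening question now has its answer: the calculation gives a barrier of 17.7 kcal/mol. Where does the step finish? Computed for the whole step, the figure is a -44.6 kcal/mol reaction energy, between the path's two minima. The start is one located arrangement of the partners, in one conformer, which need not be the lowest.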